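How does this step run, bond by bond: `C[C:1](C)=[CH:7][CH:9]=[O:5].c1coc([CH:8]=[CH2:3])c1>>C[C:1]1(C)[CH:7]=[CH:9][O:5][C@H:8](c2ccco2)[CH2:3]1`?

Let us read the drawing before anything else. C1 carries two methyl groups and is double-bonded to C7. C7 is joined to C9, the aldehyde carbon, and C9 is double-bonded to O5. In the other molecule, C8 carries a furan ring and is double-bonded to C3, a terminal methylene carbon. Two bonds form: C1-C3 and O5-C8. The atoms C1, C7, C9, O5, C8 and C3 then make up one ring of six atoms. In the drawing C7-C9 rises to a double bond, while C1-C7, C9-O5 and C3-C8 each drop to a single bond. The step drawn here, read from left to right, is a hetero-Diels-Alder reaction of a heterodiene with an alkene.

From these structures one would expect the aldehyde chain to be the electron-poor partner and the vinylfuran the electron-rich one. The forecaster reasoned that the furan oxygen would feed electron density into the vinyl group. That should make C3 the most nucleophilic site and should leave C8 able to carry positive charge. The forecaster expected C3 to reach for the electrophilic carbon C1 first, so C1-C3 would change before O5-C8. The oxygen end was thought to have no comparable electronic drive. The forecaster concluded that the transition state would be central. The forecaster expected a path in one stage with no intermediate. The forecaster also guessed a figure for the barrier above the complex of the two partners.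

Now we can turn to the calculation. Energies are given in electronic energy at B3LYP-D3(BJ)/def2-SVP in the gas phase and a barrier is counted from the complex of the two partners, unless something else is named. Also, bond orders are Wiberg bond orders in the IAO basis.

Keep your eye on C1-C3 and O5-C8. Once 24% of the stretch of the path in which the bonds change lies behind, the electronic energy at B3LYP-D3(BJ)/def2-SVP in the gas phase has come to 21.6 kcal/mol above the complex of the two partners; C1-C3 measures 2.20 Å (bond order 0.26), O5-C8 measures 2.45 Å (0.10).

Where does the transition state lie? The transition state is reached at 39% of the stretch of the path in which the bonds change. The blind forecast that the transition state would be central does not hold: the two forming bonds have made 38% of their change in bond order at the transition state, on average: by that measure (under 40% early, over 60% late) it is early; where it lies on the way, in per cent of the stretch, is another measure.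

How high is the barrier? The calculation gives a barrier of 30.4 kcal/mol above the complex of the two partners, in electronic energy at ωB97M-V/def2-TZVP//B3LYP-D3(BJ)/def2-SVP in the gas phase. Beside it stands a barrier of 25.2 kcal/mol above the complex of the two partners, in electronic energy at B3LYP-D3(BJ)/def2-SVP in the gas phase. The blind forecast of 20.0 kcal/mol for the barrier in electronic energy above the complex of the two partners at B3LYP-D3(BJ)/def2-SVP in the gas phase was 5.2 kcal/mol too low.

Do the two new bonds change together or one after the other? The blind forecast that C1-C3 would change before O5-C8 along the path holds: along the path O5-C8 lags behind C1-C3. C1-C3 reaches half of its change at 37% of the stretch of the path in which the bonds change, and O5-C8 reaches half of its change at 65% of that stretch.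

How many stages does the path have? The blind forecast that the path would run in one stage holds: the path has a single stage.

Look again at C1-C3 and O5-C8. Once 99% of the stretch of the path in which the bonds change lies behind, the electronic energy at B3LYP-D3(BJ)/def2-SVP in the gas phase has come to 2.9 kcal/mol below the complex of the two partners; C1-C3 measures 1.55 Å (bond order 0.96), O5-C8 measures 1.56 Å (0.85).

At 99% of that stretch the path is not yet at its end: the energy there lies 12.3 kcal/mol above the minimum at the product end of the path. The step has a reaction energy that comes to -15.2 kcal/mol between the minima at the two ends of the path, in electronic energy at B3LYP-D3(BJ)/def2-SVP in the gas phase. The transition state computed for this step is the exo one.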